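Begin where the forecaster began, with the first thought at the sight of these structures: `CC1NC(C)=C(C(=O)OC)[C@@H](C=1C(OCCc1ccccc1)=O)c1[c:9]([Cl:4])[nH]c(CC)n1.[NH2:6]CCC>>CCc1nc([c:9]([nH]1)[NH2+:6]CCC)[C@H]1C(C(=O)OC)=C(C)NC(C)=C1C(=O)OCCc1ccccc1.[Cl-:4]`. The forecaster thought that this ring would be a poor electrophile. What happens here is an attack by a neutral amine at a heteroaryl carbon that carries chlorine. You can read the rest off the drawing: C9 carries chlorine in the substrate, and in the product it carries the nitrogen N6 of the propylamine, now positively charged, beside a chloride ion. So C9-N6 forms and C9-Cl4 breaks.

How did the reasoning go on from that first thought? The forecaster argued that the neighbouring ring nitrogen would donate its lone pair into the ring. It reasoned that the only real electron sink would be the other ring nitrogen, one atom further away. The forecaster expected the main cost to be charge separation, since two neutral molecules would have to develop an ammonium centre and a departing anion. Some relief should come from electrostatic contact between the departing chloride and the hydrogens nearby. Even so, the forecaster judged that poor activation of the ring would set the height of the barrier.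

And the geometry? The forecaster expected a late transition state, because the anion would need strong ammonium character to pull it away. It pictured C9-N6 as nearly formed, and it pictured C9-Cl4 as clearly stretched.

Now open the calculation. Both geometries and energies rest on a neural network potential named OrbMol v2. For everything below, barriers start from the separate molecules, as gas-phase electronic energy, unless said otherwise.

How high is the climb? The calculation finds a barrier of 34.7 kcal/mol. The blind guess of 48.0 kcal/mol for the barrier turned out 13.3 kcal/mol too high. The path started from one initial conformer.

What do the two bonds look like at the saddle point? You need one convention for that: Wiberg bond orders and charges were computed with GFN2-xTB.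

Take C9-N6 now. For scale, you have C9-N6 measuring 1.44 Å at the path's end. The computed saddle point shows a bond order of 0.46 for C9-N6 in the transition structure and a C9-N6 distance of 1.82 Å at the saddle. The forecast of 1.65 Å for C9-N6 turned out 0.17 Å too short.

What about the bond to chlorine? Here your scale is a C9-Cl4 distance of 1.71 Å at the start of the path. The same saddle point carries a bond order of 0.71 for C9-Cl4 at the transition state and a C9-Cl4 distance of 1.96 Å at the saddle point. The forecast of 2.35 Å for C9-Cl4 turned out 0.39 Å too long. The potential aims to copy ωB97M-V with def2-TZVPD. A correction fitted to DFT on similar steps lowered the energy of the saddle point by three tenths of a kcal/mol.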